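Look at what sits around the reacting atoms, and keep the labelled reaction in front of you: `Cc1ccc(C(=O)OC[C@@]2(C[OH:9])C/C(=C/C3CCCCC3)C(=O)O2)cc1.CC(C)[C:5](=O)[n+:2]1ccc(N2CCCC2)cc1.CC(=O)[O-:4]>>Cc1ccc(C(=O)OC[C@@]2(C[O:9][C:5](=O)C(C)C)C/C(=C/C3CCCCC3)C(=O)O2)cc1.CC(=O)[OH:4].c1c[n:2]ccc1N1CCCC1`. In the isobutyryl pyrrolidinopyridinium, C5 is a carbonyl carbon that carries an isopropyl group and is bonded to N2, the positively charged ring nitrogen. The pyrrolidine ring stands para to N2. In the substrate, O9 and H9 make up a hydroxyl group on a methylene, and that methylene is attached to a quaternary carbon of the lactone ring. O4 is an oxygen of the acetate, which carries the negative charge. What has to change? O9-C5 forms and H9-O4 forms, while C5-N2 breaks and O9-H9 breaks.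

The change drawn is an acyl transfer from an acyl pyridinium ion to an alcohol, with a carboxylate taking the proton.

The forecaster was given the structures, the changing bonds, the method and what was asked, but no number. How high should the barrier be? The forecaster reasoned that the acyl pyridinium would be very electrophilic, and it thought the pyrrolidino donor would temper that. It reasoned that acetate would be a strong base in the gas phase, so it should take the proton readily once O9 began bonding to C5. The forecaster pictured a tight ion pair, and it reasoned that part of the barrier should come from reorganising that pair to let O9 reach C5. The forecaster reasoned that the neutralising of charges should favour a low barrier.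

What about the transition state? The forecaster expected proton transfer to be advanced but incomplete there, because it reasoned that the hydroxyl group would need enhanced nucleophilicity to add to C5. It expected O9-H9 to be stretched and the proton to be shared. The forecaster expected addition at C5 to be further along than departure of the pyridine, with a tetrahedral-like carbon. It reasoned that pyridine would be a good leaving group, so C5-N2 should be noticeably lengthened, weakened but unbroken.

The bonds that break give you one yardstick, C5-N2 measuring 1.48 Å at the reactant end and O9-H9 measuring 1.00 Å at the reactant end. The bonds that form give you the other, O9-C5 measuring 1.37 Å at the path's product end and H9-O4 measuring 0.98 Å at the end of the path.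

And the saddle point? The computed structure shows O9-C5 of length 2.03 Å and H9-O4 at 1.18 Å and C5-N2 at 1.53 Å and O9-H9 at 1.23 Å at the saddle point. For the departing pyridine, the guess of 1.68 Å for C5-N2 proved 0.15 Å too long. The forecast of 1.20 Å for O9-H9 came out 0.03 Å too short.

What do the bond orders add? Wiberg bond orders were taken from GFN2-xTB. At C5 you find O9-C5 with a bond order of 0.27 at the saddle and C5-N2 with a bond order of 0.82. The hydrogen shows O9-H9 with a bond order of 0.37 and H9-O4 with a bond order of 0.46.

How high is the barrier? For the energies, the scale is gas-phase electronic energy, from the minimum at the start of the path; at the start of the path the molecules lie together as a single complex. Coordinates and energies come from OrbMol v2, which is a neural network potential. The potential mimics ωB97M-V/def2-TZVPD. A small network trained on similar steps at the potential's target DFT level corrected the electronic energies. The calculation gives a barrier of 9.3 kcal/mol. The blind forecast of 12.0 kcal/mol for the barrier proved 2.7 kcal/mol too high. One arrangement and conformer of the partners was followed, and a lower one may exist.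

Where does the step end? Here you have a reaction energy that comes to -15.8 kcal/mol from one end of the path to the other, with the products together as one complex. Zero-point energy is not part of the electronic energies, and a hydrogen moves in this step. The path ends with the pyridine off the carbon, and a shallow adduct in between cannot be ruled out at the reference level.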